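`O=S(=O)(c1ccccc1)[CH:7]=[N+:6]=[N-:9].FC(F)[C:5]#[CH:8]>>O=S(=O)(c1ccccc1)[C@H:7]1[N:6]=[N:9][C:5](C(F)F)=[CH:8]1`

`CC(=O)[CH:7]=[N+:6]=[N-:9].FC(F)[C:5]#[CH:8]>>CC(=O)[C@H:7]1[N:6]=[N:9][C:5](C(F)F)=[CH:8]1`

Each of the two reactions drawn here, read from left to right, is a 1,3-dipolar cycloaddition of a diazo compound to an alkyne.

The single change between the two structures is the group on C7. In the phenylsulfonyl member, C7 carries a sulfur atom that bears two oxygens and a phenyl ring; in the acetyl member, C7 carries the carbonyl carbon of an acetyl group. C7 is itself a reacting atom: the changed group sits directly on an atom that gains a bond. Apart from this group, the diazo compounds are drawn alike. C7 bears one hydrogen and a double bond to N6, which carries the formal positive charge, and N9 at the end of the chain carries the formal negative charge. The alkyne is the same molecule in both members. Its C8 is the terminal carbon and bears a hydrogen, while C5 bears a difluoromethyl group. Two bonds form in both reactions: C7-C8 and N9-C5. No connection between atoms is lost. C7-N6 drops to a single bond, and C8-C5 drops to a double bond. Each product contains a five-membered ring with the atoms C7, N6, N9, C5 and C8 in that sequence, with N6 doubly bonded to N9 and C5 doubly bonded to C8. In each product, C7 is a ring carbon bearing one hydrogen and the changed group, and C5 retains the difluoromethyl group.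

The energies in both media rest on the geometries optimised in the gas phase; electronic energy and the level B3LYP-D3(BJ)/def2-SVP apply to every barrier here; which barrier is the lower is said only for gaps over 1.0 kcal/mol; a barrier means, for both members, the height above the separated molecules. In the gas phase, the phenylsulfonyl member has a barrier of 7.9 kcal/mol and the acetyl member one of 11.8 kcal/mol, a gap of 3.9 kcal/mol with the phenylsulfonyl member as the lower. The phenylsulfonyl member comes to a barrier of 9.2 kcal/mol in a conductor-like polarizable continuum model of toluene, the acetyl member to one of 13.0 kcal/mol, a gap of 3.8 kcal/mol with the phenylsulfonyl member as the lower. The change from the gas phase to the conductor-like model of toluene moves the phenylsulfonyl member's barrier by +1.3 kcal/mol and the acetyl member's by +1.2 kcal/mol: the gap (the acetyl member's barrier less the phenylsulfonyl member's) goes from +3.9 kcal/mol to +3.8 kcal/mol and so moves by 0.1 kcal/mol. With 326 pairs of 312 reactions of this class counted, a single barrier moves by a median of 0.9 kcal/mol, the gap of a pair by a median of 0.3 kcal/mol, signs left aside; eight of ten gaps stay within 0.7 kcal/mol; 225 of the pairs have a gap that is called in the gas phase: in the conductor-like model of toluene the order is kept in 211 of these, turned round in none and too close to call in 14; the count takes in this pair too. As for a further pair of this class, the gap in the conductor-like model of toluene is usually found within 0.7 kcal/mol of the gap in the gas phase; a barrier by itself moves by 0.9 kcal/mol in the median, at least twice as far as a gap (0.3 kcal/mol); these numbers leave aside how near the continuum model comes to the truth. For this pair the gap's move is 0.1 kcal/mol: within the 0.7 kcal/mol that covers eight cases of ten; the pair's order holds: the phenylsulfonyl member has the lower barrier in the gas phase and in the conductor-like model of toluene.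

How often such an estimate holds was counted on some computed cases of the class; for further cases it may hold less often.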